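The reaction as drawn is `CC(C)(C)[CH:9]=[N+:8]=[N-:1].C[C:6]#[C:5]c1ncco1>>CC(C)(C)[C@@H:9]1[N:8]=[N:1][C:5](c2ncco2)=[C:6]1C`. On the left, C9 is the carbon end of the diazo unit and carries a tert-butyl group and one hydrogen. N8 stands in the middle of that unit with a formal positive charge, and N1 stands at its outer end with a formal negative charge. The alkyne holds an oxazole ring on C5 and a methyl group on C6.

The step drawn here, read from left to right, is a 1,3-dipolar cycloaddition of a diazo compound to an alkyne.

Which bonds must change? C9-C6 forms and N1-C5 forms. C9-N8 drops to a single bond, and C6-C5 drops from a triple to a double bond. The product is a ring of five atoms: C9, N8, N1, C5 and C6.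

How hard should the climb be? The forecaster judged the alkyne to be only mildly activated by the oxazole ring. The forecaster expected the substituents at both termini to add to the barrier. The forecaster reasoned that forming two sigma bonds at the expense of one alkyne pi bond should be clearly downhill. It expected the new ring to be stable.

How high is the step, then? Unless something else is named, barriers are counted from the complex of the two partners and given in electronic energy, in the gas phase, at ωB97M-V/def2-TZVP//B3LYP-D3(BJ)/def2-SVP. The calculation gives a barrier that comes to 21.2 kcal/mol in electronic energy above the complex of the two partners at ωB97M-V/def2-TZVP//B3LYP-D3(BJ)/def2-SVP in the gas phase. The blind forecast of 18.0 kcal/mol for the barrier in electronic energy above the complex of the two partners at ωB97M-V/def2-TZVP//B3LYP-D3(BJ)/def2-SVP in the gas phase turned out 3.2 kcal/mol too low.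

What happens to that number as the kind of energy changes? The first correction yields a barrier that comes to 21.7 kcal/mol in electronic energy with zero-point energy above the complex of the two partners at ωB97M-V/def2-TZVP//B3LYP-D3(BJ)/def2-SVP in the gas phase. The next quantity is the heat taken up at constant pressure in reaching the saddle point. The thermal correction yields a barrier that comes to 20.5 kcal/mol in enthalpy above the complex of the two partners at ωB97M-V/def2-TZVP//B3LYP-D3(BJ)/def2-SVP in the gas phase. Free energy then shows a barrier that comes to 24.5 kcal/mol in free energy (harmonic, 1 atm) above the complex of the two partners at ωB97M-V/def2-TZVP//B3LYP-D3(BJ)/def2-SVP in the gas phase. The low-mode treatment gives a barrier that comes to 23.2 kcal/mol in free energy (low modes after Grimme, 1 atm) above the complex of the two partners at ωB97M-V/def2-TZVP//B3LYP-D3(BJ)/def2-SVP in the gas phase. Changing the standard state gives a barrier that comes to 24.5 kcal/mol in free energy (harmonic, 1 M) above the complex of the two partners at ωB97M-V/def2-TZVP//B3LYP-D3(BJ)/def2-SVP in the gas phase. With the low-mode treatment, the same change gives a barrier that comes to 23.2 kcal/mol in free energy (low modes after Grimme, 1 M) above the complex of the two partners at ωB97M-V/def2-TZVP//B3LYP-D3(BJ)/def2-SVP in the gas phase.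

Where does the step lead? The calculation shows a -49.7 kcal/mol reaction energy in electronic energy between the minima at the two ends of the path at B3LYP-D3(BJ)/def2-SVP in the gas phase. The step has a -54.2 kcal/mol reaction energy in electronic energy between the minima at the two ends of the path at ωB97M-V/def2-TZVP//B3LYP-D3(BJ)/def2-SVP in the gas phase. The blind forecast of -42.0 kcal/mol for the reaction energy in electronic energy between the minima at the two ends of the path at ωB97M-V/def2-TZVP//B3LYP-D3(BJ)/def2-SVP in the gas phase turned out 12.2 kcal/mol too high.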